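Start with the structures, and keep your eye on what sits at the reacting atoms: `c1cncc([C@H:7]2O[CH2:9][CH:3]=[CH:1]2)c1>>c1cncc(-[c:7]2o[cH:9][cH:3][cH:1]2)c1.[H][H]`. As drawn, from left to right, this step is a loss of dihydrogen from a five-membered ring (a 1,4-elimination across the ring).

What do you see on the left? The ring has five members: C7, the ring oxygen, C9, C3 and C1. The molecule is a dihydrofuran with a pyridine ring as its one substituent. Which groups sit on C7? Four different ones: the hydrogen H7, the ring oxygen, the ring carbon C1, and the pyridine ring, joined through a carbon with one further carbon between it and the pyridine nitrogen. And on C9? This is a methylene carbon: it carries H9 and a second hydrogen, and it is bonded to the ring oxygen and to C3. C3 and C1 each carry one hydrogen and share the double bond of the ring. Notice where the oxygen stands: directly between C7 and C9, the two carbons that each give up a hydrogen. No atom carries a formal charge on either side.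

Now, which bonds change? Two bonds break, H7-C7 and C9-H9. One bond forms, H7-H9, and it joins the two hydrogens taken from those carbons. Inside the ring, C7-C1 rises to a double bond, C3-C9 rises to a double bond, and C1-C3 drops to a single bond. What about the ring oxygen? It stays bonded to C7 and to C9. What stands on the right, then? A furan ring, in which C7 bears the pyridine ring and no hydrogen and C9 bears one hydrogen, beside a molecule of dihydrogen.

Both barriers count from the reactant at its lowest located minimum, at B3LYP-D3(BJ)/def2-SVP in the gas phase, with geometries and harmonic frequencies of that level; in this class one molecule passes through the saddle point. Added here is the change in zero-point energy, the energy that a molecule's vibrations keep even at absolute zero. The barrier goes from 48.4 kcal/mol in electronic energy to 43.7 kcal/mol with zero-point energy: by -4.7 kcal/mol. Over 159 counted reactions of the class: a median of -4.6 kcal/mol, -5.1 kcal/mol to -4.5 kcal/mol for four in five. For a further reaction of the class: its electronic barrier less 4.6 kcal/mol, margin 0.5 kcal/mol: enough in at least four of five counted reactions. Here: 43.8 kcal/mol with the median correction, 43.7 kcal/mol by the calculation: 0.1 kcal/mol apart, inside the margin.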